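Notes on this one, straight from the drawing of `C[O:7][C@H:9](N)[CH2:3][OH:6]>>C[O:7][CH2:3][C@H:9](N)[OH:6]`: C9 carries the methoxy oxygen O7, an amino group and one hydrogen, and its neighbour C3 is a methylene carbon carrying the hydroxyl oxygen O6. The steps of one class all share one pattern of changing bonds between the same elements; in this step two carbon-oxygen bonds form and two carbon-oxygen bonds break; the members are steps that start from one molecule, taken from two public data sets and computed anew. The sorting looks at the changing bonds and at which of them share an atom, at nothing beyond in the molecule; the members hold up to 9 non-hydrogen atoms.

The reacting set is four atoms: the directly bonded carbons C3 and C9, plus the two oxygens O6 and O7. Each oxygen starts on one carbon and sits two bonds away from the other carbon, so the drawing asks for an exchange of oxygens between neighbouring carbons. C9-O7 breaks, which takes the methoxy group off the carbon that also holds the amino group. C3-O6 breaks, which takes the hydroxyl group off the methylene carbon. At the saddle point the reacting atoms form a ring of four atoms, C9, O7, C3 and O6 in that order round it. C9-O6 forms, and C9 in the product bears a hydroxyl group beside its amino group and hydrogen. C3-O7 forms, and the methylene carbon in the product bears the methoxy group.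

Measured from the minimum at the reactant end of the path, the two barriers share one level, B3LYP-D3(BJ)/def2-SVP in the gas phase, which also gave geometries and harmonic frequencies; in this class one molecule passes through the saddle point. To the electronic barrier is added the change in zero-point energy, the energy that a molecule's vibrations keep even at absolute zero. This step's barrier: 76.4 kcal/mol in electronic energy, 72.3 kcal/mol with zero-point energy; the correction is -4.1 kcal/mol. 127 steps counted for the class: a median correction of -3.4 kcal/mol, four in five between -4.2 kcal/mol and -2.8 kcal/mol; this step's correction lies inside that range. With only the electronic barrier of a further step in hand: take off 3.4 kcal/mol, keep 0.8 kcal/mol as margin; at least four of five counted steps lay inside. For this step the median correction gives 73.0 kcal/mol, the computed barrier 72.3 kcal/mol: a gap of 0.7 kcal/mol, inside the margin.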